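The forecaster could see the drawn structures, the bonds that change, the level and the medium, and it could see no number from the calculation.

Here is the step as drawn, which I want in front of me: `COC(=O)[C:1]1=[CH:5][C@H:3]2C[C@@H](F)[C@@H:8]1[O:6][C:2]2=O>>COC(=O)[C:1]1=[CH:8][C@H](F)C[CH:3]=[CH:5]1.O=[C:2]=[O:6]`.

The step drawn here, read from left to right, is a retro-Diels-Alder loss of carbon dioxide from the bicyclic adduct of a 2-pyrone and an alkene.

Reading the reactant: C1 carries the ester group and is double-bonded to C5. C5 is joined to C3, and C1 is joined to C8. The carbon ring has six members. A fluorine sits on the ring carbon next to C8, and a methylene lies between that carbon and C3. C2 and O6 make up the lactone bridge: C2 holds a carbonyl oxygen and is bonded to C3 and to O6, and O6 is bonded to C8.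

Two bonds break, C3-C2 and C8-O6. C2 leaves with both its oxygens as carbon dioxide, and O6-C2 rises to a double bond. In the ring, C3-C5 and C1-C8 rise to double bonds and C5-C1 drops to a single bond, which leaves a conjugated diene with the ester group on C1.

Now the forecast, in short. The forecaster reasoned that the cost of stretching both bridging bonds should set the barrier. It expected the ester group on C1 to lower that barrier somewhat through conjugation with the new diene. The fluorine next to C8 should add a small penalty against positive character at C8, and the methylene should add nothing special. The forecaster expected allylic stabilization at C3 through C5 and C1 to assist the cleavage of C3-C2, and that bond should be the longer, more advanced one at the transition state. The forecaster judged C8-O6 to be more polar and less stabilized on the carbon side, so that bond should be the shorter of the two. Both should be past bonding distance and short of full separation, and the transition state should be central.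

On to the calculation. A note on conventions before any energy: the level is ωB97M-V/def2-TZVP//B3LYP-D3(BJ)/def2-SVP in the gas phase, the energies are given in electronic energy with zero-point energy and a barrier is counted from the reactant at its lowest located minimum, unless something else is named. The step as a whole comes with a reaction energy of -5.6 kcal/mol at ωB97M-V/def2-TZVP//B3LYP-D3(BJ)/def2-SVP in the gas phase, in electronic energy with zero-point energy, between the separate, relaxed molecules of the two sides. The climb comes to a 36.5 kcal/mol barrier at ωB97M-V/def2-TZVP//B3LYP-D3(BJ)/def2-SVP in the gas phase, in electronic energy with zero-point energy, above the reactant at its lowest located minimum. The blind forecast of 28.0 kcal/mol for the barrier in electronic energy with zero-point energy above the reactant at its lowest located minimum at ωB97M-V/def2-TZVP//B3LYP-D3(BJ)/def2-SVP in the gas phase was 8.5 kcal/mol too low.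

Next the geometry, taking the two bridging bonds one at a time. The path opens with a C3-C2 distance of 1.53 Å at the reactant end of the path and a C8-O6 distance of 1.44 Å. For the carbon-carbon bond, the optimised structure then has a C3-C2 distance of 1.83 Å at the transition state. The forecast of 2.20 Å for C3-C2 was 0.37 Å too long. The carbon-oxygen bond, in that same structure, shows a C8-O6 distance of 2.12 Å. The forecast of 2.05 Å for C8-O6 was 0.07 Å too short, which counts as a hit.

That leaves the look of the transition state, and for that I need bond orders. Here the bond orders are of Wiberg's kind, in the IAO basis and the charges are IAO charges, at B3LYP-D3(BJ)/def2-SVP. The bond order of C3-C2 at the transition state, 0.55, is larger than that of C8-O6, 0.29. The ring bonds have a bond order of 1.31 for C3-C5 at the transition state, a bond order of 1.40 for C1-C8 and a bond order of 1.36 for C5-C1. The leaving fragment has a bond order of 1.50 for O6-C2. C3-C2 has covered 41% of the way to its product bond order, and C8-O6 has covered 68% of the way to its product bond order. The forecast that C3-C2 would be the longer, more advanced bond does not hold: C8-O6 is both longer and further broken. The two breaking bonds have made 55% of their change in bond order on average. On the position of the transition state: the blind forecast that the transition state would be central holds: this is a central transition state.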